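`CC(=O)[CH:1]=[N+:8]=[N-:4].CC[CH:5]=[S:6]`

The ring in which the bonds change has five atoms, C1, N8, N4, C5 and S6, and the step as drawn is `CC(=O)[CH:1]=[N+:8]=[N-:4].CC[CH:5]=[S:6]>>CC[C@@H:5]1[N:4]=[N:8][C@H:1](C(C)=O)[S:6]1`. The step drawn here, read from left to right, is a 1,3-dipolar cycloaddition of a diazo compound to a thiocarbonyl group.

Left side first: two separate molecules. The diazo compound is `CC(=O)[CH:1]=[N+:8]=[N-:4]`, with the chain C1, N8, N4 at its reactive end. C1 is double-bonded to N8, N8 carries a formal plus charge, and the terminal N4 carries a formal minus charge. C1 also bears an acetyl group and one hydrogen. The partner is the thioaldehyde `CC[CH:5]=[S:6]`, with a double bond between C5 and S6; C5 also bears an ethyl group and one hydrogen.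

Right side: one molecule, `CC[C@@H:5]1[N:4]=[N:8][C@H:1](C(C)=O)[S:6]1`, a neutral ring with no formal charges drawn on N4 or N8. Two bonds are new. C1-S6 forms between the diazo carbon and the sulfur, and N4-C5 forms between the terminal nitrogen and the thioaldehyde carbon. C1-N8 drops to a single bond. S6-C5 drops to a single bond. In the ring, S6 links the two carbons on one side, and the adjacent pair N4 and N8 links them on the other. C1 and C5 are both drawn as stereocentres in the product, each with its configuration specified.

A reaction energy here is the product side's energy less the reactant side's, taken between the separate, relaxed molecules of the two sides; geometries, harmonic frequencies and energies are all computed at B3LYP-D3(BJ)/def2-SVP in the gas phase; throughout this class two molecules become one. The correction of this step is +3.8 kcal/mol: its reaction energy is -24.8 kcal/mol in electronic energy and -21.0 kcal/mol with zero-point energy. Every vibration keeps some energy even at absolute zero, its zero-point energy; one molecule made from two has more vibrations than the two had together. Over 22,029 computed steps of every class in which two molecules become one (up to 28 non-hydrogen atoms), the corrections centre on a median of +4.5 kcal/mol, with four in five between +3.4 kcal/mol and +5.6 kcal/mol; for a similar step of a class not counted here: add 4.5 kcal/mol to its electronic reaction energy; margin 1.1 kcal/mol. That count is mostly of cycloadditions, though, and a whole class of any kind can lie outside its margin. Among 71 counted steps of this class the median correction is +4.0 kcal/mol; +3.4 kcal/mol to +4.7 kcal/mol holds four in five; this step lies inside that range. The reaction energy with zero-point energy of a further step of this class is estimated by its electronic reaction energy plus 4.0 kcal/mol, the margin being 0.7 kcal/mol, as far as that range reaches from the median; the margins told here describe the correction's spread, not the reaction energy's accuracy. On this step, by the count of molecules alone, -24.8 kcal/mol plus 4.5 kcal/mol gives -20.3 kcal/mol, 0.7 kcal/mol from the computed -21.0 kcal/mol: inside the count's margin of 1.1 kcal/mol. With the class known, -24.8 kcal/mol plus 4.0 kcal/mol comes to -20.8 kcal/mol, which leaves 0.2 kcal/mol to the computed -21.0 kcal/mol, inside the class's margin of 0.7 kcal/mol; here the class's rule comes nearer.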